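In the step `COCc1ccc([C:5]#[N+:4][S-:1])cc1.C[CH:2]=[CH2:3]>>COCc1ccc([C:5]2=[N:4][S:1][C@H:2](C)[CH2:3]2)cc1`, the reacting carbon C5 carries a benzene ring, and the reacting carbon C2 carries a methyl group. As drawn, from left to right, this step is a 1,3-dipolar cycloaddition of a nitrile sulfide to an alkene. The nitrile sulfide `COCc1ccc([C:5]#[N+:4][S-:1])cc1` contains a chain of three reacting atoms: C5, N4 and S1. C5 is triply bonded to N4, N4 bears a formal positive charge, and S1, at the open end of the chain, bears a formal negative charge. The benzene ring has a methoxymethyl group para to C5, so the ring lies between that group and the reacting chain. The alkene `[CH2:3]=[CH:2]C` is propene, with C2 and C3 sharing the double bond. C2 bears the methyl group and one hydrogen, and C3 is a methylene end with two hydrogens. As drawn, the ends of the two molecules pair in one definite way. C5-C3 forms, joining the carbon that bears the benzene ring to the methylene end, and S1-C2 forms, joining sulfur to the carbon that bears the methyl group. In the same step, C5-N4 drops to a double bond and C3-C2 drops to a single bond. The nitrogen-sulfur bond is drawn single on both sides. The product `COCc1ccc([C:5]2=[N:4][S:1][C@H:2](C)[CH2:3]2)cc1` contains a new five-membered ring made up of C5, N4, S1, C2 and C3, and both formal charges are gone. C5 now bears the benzene ring, a double bond to N4 and a single bond to C3. C2 is a stereocentre, drawn with one configuration, and bears S1, C3, the methyl group and one hydrogen. On geometries from B3LYP-D3(BJ)/def2-SVP throughout: electronic energies in the gas phase, with barriers from the separated molecules. This step's barrier is 12.9 kcal/mol at B3LYP/def2-SVP and 5.1 kcal/mol at B3LYP-D3(BJ)/def2-SVP: it moves by -7.8 kcal/mol. For that change the class's median is -9.6 kcal/mol over 453 steps computed alike; eight of ten lie between -11.5 kcal/mol and -7.5 kcal/mol; this step lies inside that span. What to allow for on a next step of this class computed alike: 2.1 kcal/mol around the barrier at B3LYP/def2-SVP with the class's median added, as in eight of ten or more of these steps. For this step the sum is 3.3 kcal/mol and the barrier at B3LYP-D3(BJ)/def2-SVP 5.1 kcal/mol: 1.8 kcal/mol apart, within the allowance.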